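In `C/[CH:3]=[CH:5]/[CH:2]=[CH:8]\[C:9](C=O)=[C:1]=O>>C[C@@H:3]1[CH:5]=[CH:2][CH:8]=[C:9](C=O)[C:1]1=O`, a methyl group sits on C3, at one end of the open chain, and C3 carries one hydrogen. At the other end lies the ketene carbon C1, which holds its oxygen by a double bond and is joined to C9 by a second double bond. C9 is the neighbour of C1 and bears a formyl group. Between C3 and C9 stand C5, C2 and C8, each with one hydrogen, and double and single bonds alternate along this stretch. The reactant is a ketene whose carbon C9 also carries a diene chain.

The chain closes on itself as the new bond C1-C3 forms. C5-C3 drops to a single bond, C2-C5 rises to a double bond, C8-C2 drops to a single bond, C9-C8 rises to a double bond, and C1-C9 drops to a single bond. The product is a cyclic ketone with a six-membered ring. In it, C1 is a ketone carbon bonded to C3, and C3 is a stereocentre bearing the methyl group, a hydrogen and the new ring bond.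

Of this reaction's class 33 reactions are computed by us and summarised on a card (the numbers of one class's reactions, counted together); each is, as drawn, a six-electron ring closure of a dienylketene to a cyclohexa-2,4-dienone; these reactions all start from a dienylketene with an (E) methyl group on the diene's end carbon and a group on the ketene's outer carbon. Electronic energies throughout, at ωB97M-V/def2-TZVP//B3LYP-D3(BJ)/def2-SVP in the gas phase; barriers are measured from the minimum at the reactant end of the path. 8.9 kcal/mol is the card's median barrier, and 4.7 kcal/mol to 10.9 kcal/mol holds eight of ten of its barriers. As an estimate for a member left out, the median of the others has a mean absolute error of 1.6 kcal/mol; for 67% of the members it lies within two kcal/mol. For this reaction the estimate, the median of the other members, is 8.9 kcal/mol. For this reaction the calculation gives a barrier of 10.5 kcal/mol. This barrier lies inside the span in which eight of ten of the card's barriers lie. The estimate missed by 1.6 kcal/mol, too low; that is about as large as the card's mean error of 1.6 kcal/mol. At the saddle point, for C1-C3 the card's middle eight tenths run from 2.16 Å to 2.32 Å, the card's estimate is 2.23 Å, the calculated length 2.15 Å.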